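The ring of reacting atoms at the saddle point of `C=[CH:6][C:3](=C)[CH:2](C)[OH:4]>>C[CH:2]=[O:4].C=[C:6]=[C:3]=C.[H][H]` has six members: H6, C6, C3, C2, O4 and H4. This step is classed by the bonds that change in it: a hydrogen-hydrogen bond forms, a carbon-carbon bond breaks, a carbon-hydrogen bond breaks, a hydrogen-oxygen bond breaks, a carbon-carbon single bond becomes a double bond and a carbon-oxygen single bond becomes a double bond; the other members are steps that start from one molecule, taken from two public data sets and computed anew, that share this pattern. The sorting looks at the changing bonds and at which of them share an atom, at nothing beyond in the molecule; the members hold up to 8 non-hydrogen atoms. The reactant, `C=[CH:6][C:3](=C)[CH:2](C)[OH:4]`, is an open-chain alcohol built on a conjugated diene. C3 carries a methylene group by a double bond and is joined by single bonds to C6 and C2. C6 is the inner carbon of a vinyl group: its double bond runs to a terminal methylene group, and H6 is the one hydrogen it bears. C2 is the alcohol carbon, bearing a methyl group, one hydrogen and the hydroxyl oxygen O4, and H4 is the hydroxyl hydrogen. C2-C3 breaks, which divides the carbon skeleton into a two-carbon fragment and a four-carbon fragment. O4-H4 breaks and C6-H6 breaks, and the new bond H4-H6 makes dihydrogen, `[H][H]`. C2-O4 rises to a double bond in acetaldehyde, `C[CH:2]=[O:4]`, where C2 now bears the carbonyl oxygen in place of the hydroxyl oxygen and the bond to C3 is gone. C6-C3 rises to a double bond in butatriene, `C=C=C=C`, a chain of three consecutive double bonds with a methylene group at each end. Both barriers count from the minimum at the reactant end of the path, at B3LYP-D3(BJ)/def2-SVP, with geometries and harmonic frequencies of that level, as an ideal gas at 298.15 K and 1 atm; in this class one molecule passes through the saddle point. To the electronic barrier are added the changes in zero-point energy and thermal enthalpy and the entropy term, which is minus the temperature times the change in entropy. This step's barrier: 99.4 kcal/mol in electronic energy, 90.2 kcal/mol in free energy; the correction is -9.2 kcal/mol. Taken alone the entropy term amounts to -0.6 kcal/mol; with one molecule, translation is kept and rotation nearly so, and what changes is vibration. In the 41 steps counted for this class the median correction is -7.5 kcal/mol, four in five from -8.7 kcal/mol to -5.5 kcal/mol; this step's correction lies under that range. A margin of 2.0 kcal/mol around the electronic barrier less 7.5 kcal/mol took in at least four in five of these steps: keep it for a further step. 99.4 kcal/mol less 7.5 kcal/mol leaves 91.9 kcal/mol; computed: 90.2 kcal/mol; the gap, 1.7 kcal/mol, lies inside the margin; the margin is the longer of that range's two sides from the median, so a step beyond the end nearer the median can still lie inside it. This step's electronic barrier is better taken from ωB97M-V/def2-TZVP, which on the same geometries gives 110.3 kcal/mol.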